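`CC[CH:4]=[N+:9]=[N-:6].NC(=O)[CH:7]=[CH2:8]`

Five atoms carry all the change in this step: C4, N9 and N6 of the diazo compound `CC[CH:4]=[N+:9]=[N-:6]`, and C7 and C8 of the acrylamide `NC(=O)[CH:7]=[CH2:8]`. At the saddle point these reacting atoms form a ring of five, with the amide carbonyl group s-cis to the reacting C7-C8 double bond. Reading the drawn structures, C4 bears the ethyl group and N6 is the terminal nitrogen with the negative formal charge; C7 bears the amide group and C8 is the methylene end of the alkene. Two bonds form: C4-C8 forms, and N6-C7 forms. C4-N9 drops to a single bond, and so does C8-C7. The outcome is the cyclic azo compound `CC[C@H]1C[C@H](C(N)=O)N=N1`, with the ethyl group and the amide group on the two carbons next to the nitrogens.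

A barrier quoted for a step like this is always a barrier at some named level. The saddle point and the minima on both sides were optimised at B3LYP-D3(BJ)/def2-SVP; every other level is a single point on those geometries. What does each of the other levels do to the barrier of this cycloaddition? How high is the barrier at each of them? And what does each level make of the reaction energy?

A convention is needed before any energy: barriers are counted from the separated molecules; unless something else is named they are given in electronic energy, in the gas phase, at B3LYP-D3(BJ)/def2-SVP.

The shifts come ahead of the barriers themselves. With the basis set kept, going from B3LYP-D3(BJ)/def2-SVP to PBE0-D3(BJ)/def2-SVP//B3LYP-D3(BJ)/def2-SVP, in electronic energy in the gas phase, moves the barrier, counted from the separated molecules, by 0.8 kcal/mol, which counts as about the same. Next in line, going from B3LYP-D3(BJ)/def2-SVP to PBE0-D3(BJ)/def2-TZVP//B3LYP-D3(BJ)/def2-SVP, in electronic energy in the gas phase, moves the barrier, counted from the separated molecules, by 0.4 kcal/mol, which counts as about the same. For the remaining level, going from B3LYP-D3(BJ)/def2-SVP to ωB97X-D/6-311+G(d,p)//B3LYP-D3(BJ)/def2-SVP, in electronic energy in the gas phase, raises the barrier, counted from the separated molecules, by 3.2 kcal/mol.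

Now the barriers, in the same order of levels. The geometry's own level has a barrier of 3.5 kcal/mol in electronic energy above the separated molecules at B3LYP-D3(BJ)/def2-SVP in the gas phase. The second entry is a barrier of 2.6 kcal/mol in electronic energy above the separated molecules at PBE0-D3(BJ)/def2-SVP//B3LYP-D3(BJ)/def2-SVP in the gas phase. Then comes a barrier of 3.9 kcal/mol in electronic energy above the separated molecules at PBE0-D3(BJ)/def2-TZVP//B3LYP-D3(BJ)/def2-SVP in the gas phase. The calculation closes this series with a barrier of 6.6 kcal/mol in electronic energy above the separated molecules at ωB97X-D/6-311+G(d,p)//B3LYP-D3(BJ)/def2-SVP in the gas phase.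

The reaction energies take the same order. Ring closure comes out with a reaction energy of -38.6 kcal/mol in electronic energy between the separate, relaxed molecules of the two sides at B3LYP-D3(BJ)/def2-SVP in the gas phase. The next value is a reaction energy of -47.1 kcal/mol in electronic energy between the separate, relaxed molecules of the two sides at PBE0-D3(BJ)/def2-SVP//B3LYP-D3(BJ)/def2-SVP in the gas phase. After that stands a reaction energy of -43.9 kcal/mol in electronic energy between the separate, relaxed molecules of the two sides at PBE0-D3(BJ)/def2-TZVP//B3LYP-D3(BJ)/def2-SVP in the gas phase. The computed series ends with a reaction energy of -43.2 kcal/mol in electronic energy between the separate, relaxed molecules of the two sides at ωB97X-D/6-311+G(d,p)//B3LYP-D3(BJ)/def2-SVP in the gas phase.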